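`CC(C)(C)O[C@@H:4]1[C:3](C)=[CH:7][O:5]1`

Student: If the tert-butoxy group on C4 of this four-membered ring is replaced by a tert-butyl group, what happens to the ring opening?

Tutor: How high is the barrier to opening the ring with each group on C4? Let us begin with the structures. The tert-butoxy member is `C[C:3]1=[CH:7][O:5][C@@H:4]1OC(C)(C)C`, and the tert-butyl member is `C[C:3]1=[CH:7][O:5][C@@H:4]1C(C)(C)C`. In both, the ring consists of C4, C3, C7 and O5, with a double bond between C3 and C7 and a methyl group on C3. The labelled step for the tert-butoxy member is `CC(C)(C)O[C@@H:4]1[C:3](C)=[CH:7][O:5]1>>CC(C)(C)O/[CH:4]=[C:3](\C)[CH:7]=[O:5]`, and the tert-butyl member carries the same labels. Its product is `C/C(C=O)=C\C(C)(C)C`.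

Now read the bond changes off the drawings. O5-C4 breaks. O5-C7 rises to a double bond, C3-C4 rises to a double bond, and C7-C3 drops to a single bond.

The one change stands on C4, an atom that loses a bond. The atom joining the group to C4 is an oxygen in the tert-butoxy member and a carbon in the tert-butyl member. That leaves three questions. What does the swap do to the barrier? How far has the breaking bond gone at each transition state? Where does each step end?

Take the barrier to begin with. Unless something else is named, an energy here is an electronic energy at ωB97M-V/def2-TZVP on geometries from B3LYP-D3(BJ)/def2-SVP in the gas phase, and a barrier is counted from the reactant at its lowest located minimum. For this pair, from the tert-butoxy member to the tert-butyl member the barrier in electronic energy above the reactant at its lowest located minimum at ωB97M-V/def2-TZVP//B3LYP-D3(BJ)/def2-SVP in the gas phase goes up by 14.4 kcal/mol, from 14.2 kcal/mol to 28.6 kcal/mol.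

Next, look inside each transition state. The bond to ask about is O5-C4, the one bond that breaks, with the changed group on its carbon end. The bond orders are of Wiberg's kind, in the IAO basis, at B3LYP-D3(BJ)/def2-SVP. At the two saddle points, the share of its change in bond order that O5-C4 has made at the transition state of the tert-butoxy member, 52%, and that at the transition state of the tert-butyl member, 50%, are about the same. And where does each saddle point stand along its path? In the calculation, the transition state is central in both members.

Now compare the two ends of the step. For the overall change, the reaction energy in electronic energy between the separate, relaxed molecules of the two sides at ωB97M-V/def2-TZVP//B3LYP-D3(BJ)/def2-SVP in the gas phase for the tert-butyl member, -18.1 kcal/mol, is higher than that for the tert-butoxy member, -27.3 kcal/mol.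

How far does the contrast in barriers hang on the method? The barrier in electronic energy above the reactant at its lowest located minimum at B3LYP-D3(BJ)/def2-SVP in the gas phase for the tert-butyl member, 25.6 kcal/mol, is higher than that for the tert-butoxy member, 11.3 kcal/mol.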